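Everything starts from the drawing `COC(=O)C[NH2+:7][BH3-:9].C[C@H](C(F)F)[CH:5]=[O:4]>>COC(=O)C[NH:7][BH2:9].C[C@H](C(F)F)[CH2:5][OH:4]`. On the left, N7 carries H7, a second hydrogen, B9 and a methylene group, and that methylene group leads on to a methyl ester group. N7 is drawn with a positive formal charge and B9 with a negative one; B9 holds H9 and two other hydrogens. In the second molecule C5 is an aldehyde carbon: it has one hydrogen, a double bond to O4, and a neighbouring stereocentre that bears a methyl group and a difluoromethyl group.

The step drawn here, read from left to right, is a transfer of two hydrogens from an amine borane to a carbonyl group.

Comparing the two sides, H7 leaves N7 for O4 and H9 leaves B9 for C5. So H7-O4 and H9-C5 form, H7-N7 and B9-H9 break, and C5-O4 drops to a single bond. On the right, no formal charge remains on N7 or B9, and the stereocentre next to C5 is drawn unchanged.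

The drawing gives no positions or heights along the path; those come from the calculation. Unless something else is named, an energy here is an electronic energy at B3LYP-D3(BJ)/def2-SVP in the gas phase and a barrier is counted from the complex of the two partners. Likewise, by bond order is meant the Wiberg bond order in the IAO basis.

Where on the path does the transition state lie? The transition state lies at 37% of the stretch of the path in which the bonds change.

And how far have the bond changes come at that point? Judged by how far the bond changes have come at the transition state, 36% on average (under 40% early, over 60% late), the transition state is early; the per cent of the stretch says where it lies on the way, which is another measure.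

How high does the transition state stand? The climb to it comes out as an 8.7 kcal/mol barrier in electronic energy above the complex of the two partners at B3LYP-D3(BJ)/def2-SVP in the gas phase. Right beside it stands a 13.5 kcal/mol barrier in electronic energy above the complex of the two partners at ωB97M-V/def2-TZVP//B3LYP-D3(BJ)/def2-SVP in the gas phase.

The path has a single stage. What separates H7 from N7 and O4, and H9 from B9 and C5, once the path has passed the transition state? Once 51% of the stretch of the path in which the bonds change lies behind, the electronic energy at B3LYP-D3(BJ)/def2-SVP in the gas phase has come to 0.1 kcal/mol above the complex of the two partners; H7-O4 measures 1.03 Å (bond order 0.64), H9-C5 measures 1.16 Å (0.73), H7-N7 measures 1.48 Å (0.23), B9-H9 measures 1.56 Å (0.22).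

How do H7-N7 and B9-H9, the two bonds drawn as breaking, stand towards the close of the stretch? Once 97% of that stretch lies behind, the energy has come to -13.3 kcal/mol; H7-O4 measures 0.97 Å (bond order 0.81), H9-C5 measures 1.10 Å (0.89), H7-N7 measures 1.96 Å (0.06), B9-H9 measures 1.96 Å (0.06).

From the point at 97% of that stretch the energy has 7.9 kcal/mol yet to fall to the minimum at the product end of the path. The step has a -21.2 kcal/mol reaction energy in electronic energy between the minima at the two ends of the path at B3LYP-D3(BJ)/def2-SVP in the gas phase.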